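`[CH:9]#[N+:7][NH-:6].CO[C@@H](C)[CH:1]=[O:8]`

Two bonds have to be made, C9-O8 and N6-C1, and none has to be broken outright, as this drawing has it: `[CH:9]#[N+:7][NH-:6].CO[C@@H](C)[CH:1]=[O:8]>>CO[C@@H](C)[C@@H:1]1[NH:6][N:7]=[CH:9][O:8]1`. The step drawn here, read from left to right, is a 1,3-dipolar cycloaddition of a nitrile imine to a carbonyl group. The nitrile imine on the left is a row of three atoms, C9, N7 and N6. C9 carries one hydrogen and a triple bond to N7, N7 has the formal plus charge, and N6 carries one hydrogen and the formal minus charge. Its partner is an aldehyde, with C1 doubly bonded to O8 and carrying one hydrogen. C1 is attached to a stereocentre that bears a methoxy group and a methyl group. On the right stands one neutral molecule with a five-membered ring of C1, N6, N7, C9 and O8. O8-C1 drops to a single bond, and C9-N7 is now a double bond. C1 has become a stereocentre, carrying a hydrogen, O8, N6 and the side chain. The geometries come from B3LYP-D3(BJ)/def2-SVP and stay the same at both levels; reaction energies are differences between the separate, relaxed molecules of the two sides; the energies are electronic, in the gas phase. The reaction energy of this step is -48.2 kcal/mol at B3LYP/def2-SVP, -52.8 kcal/mol at B3LYP-D3(BJ)/def2-SVP; the shift is -4.6 kcal/mol. Within the class, over 67 counted steps, the same change of level shifts the reaction energy by -6.0 kcal/mol in the median, by -8.0 kcal/mol to -4.3 kcal/mol in eight of ten; this step is among those counted and lies inside that span. For a further step of this class, take 6.0 kcal/mol off its reaction energy at B3LYP/def2-SVP to estimate the one at B3LYP-D3(BJ)/def2-SVP, with a margin of 2.0 kcal/mol, as far as that span reaches from the median; that margin is on the change of level alone. This step by the rule: -48.2 kcal/mol less 6.0 kcal/mol comes to -54.2 kcal/mol; at B3LYP-D3(BJ)/def2-SVP the calculation gives -52.8 kcal/mol; 1.4 kcal/mol apart, inside the margin.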